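Let us read the board before anything else: `CC(C)=[C:3]=[O:9].CC(C)[CH:5]=[C:8]=O>>CC(C)=[C:3]1[O:9][C:8](=O)[C@H:5]1C(C)C`. C3 is bonded to O9 and to a carbon that bears two methyl groups. C5 bears a hydrogen and an isopropyl group, and its neighbour C8 carries an oxygen of its own. Two bonds form, C5-C3 and C8-O9. C5-C8 drops to a single bond, and C3-O9 drops to a single bond. The product has a four-membered ring.

As drawn, from left to right, this step is a [2+2] cycloaddition of two ketenes to a 4-alkylidene beta-lactone (the diketene type).

How high is the saddle point of this step? And once we have an answer, which number do we mean, given that one saddle point can be quoted in several kinds of energy and at several levels?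

We fix our convention now: barriers are counted from the separated molecules; unless something else is named they are given in electronic energy, in the gas phase, at ωB97M-V/def2-TZVP//B3LYP-D3(BJ)/def2-SVP. Counted that way, the calculation gives a barrier in electronic energy above the separated molecules at ωB97M-V/def2-TZVP//B3LYP-D3(BJ)/def2-SVP in the gas phase that comes to 22.4 kcal/mol.

Now we walk through the kinds of energy, one at a time, starting from that bare electronic value. Zero-point energy comes in next, and with it we write down a barrier in electronic energy with zero-point energy above the separated molecules at ωB97M-V/def2-TZVP//B3LYP-D3(BJ)/def2-SVP in the gas phase that comes to 23.6 kcal/mol. For comparison, going from electronic energy to electronic energy with zero-point energy at B3LYP-D3(BJ)/def2-SVP in the gas phase raises the barrier, counted from the separated molecules, by 1.2 kcal/mol.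

The enthalpy of activation is the difference in enthalpy between the saddle point and the separated molecules. For this kind of energy we have a barrier in enthalpy above the separated molecules at ωB97M-V/def2-TZVP//B3LYP-D3(BJ)/def2-SVP in the gas phase that comes to 23.0 kcal/mol. Alongside it, going from electronic energy to enthalpy at B3LYP-D3(BJ)/def2-SVP in the gas phase moves the barrier, counted from the separated molecules, by 0.6 kcal/mol, which counts as about the same.

Free energy is the next kind on the board, and here the calculation places a barrier in free energy (harmonic, 1 atm) above the separated molecules at ωB97M-V/def2-TZVP//B3LYP-D3(BJ)/def2-SVP in the gas phase that comes to 36.5 kcal/mol. For comparison, going from electronic energy to free energy (harmonic, 1 atm) at B3LYP-D3(BJ)/def2-SVP in the gas phase raises the barrier, counted from the separated molecules, by 14.1 kcal/mol.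

What happens when we treat the low modes differently? That treatment brings us to a barrier in free energy (low modes after Grimme, 1 atm) above the separated molecules at ωB97M-V/def2-TZVP//B3LYP-D3(BJ)/def2-SVP in the gas phase that comes to 36.8 kcal/mol.

And what does the standard state do? With harmonic modes we arrive at a barrier in free energy (harmonic, 1 M) above the separated molecules at ωB97M-V/def2-TZVP//B3LYP-D3(BJ)/def2-SVP in the gas phase that comes to 34.6 kcal/mol. With the other treatment of the low modes we arrive at a barrier in free energy (low modes after Grimme, 1 M) above the separated molecules at ωB97M-V/def2-TZVP//B3LYP-D3(BJ)/def2-SVP in the gas phase that comes to 34.9 kcal/mol.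

Now we keep the geometries as they are and vary only the level of the energy. Side by side, the barrier in electronic energy above the separated molecules in the gas phase, always with the saddle point and the minima on both sides as optimised at B3LYP-D3(BJ)/def2-SVP, comes to 20.7 kcal/mol at B3LYP-D3(BJ)/def2-SVP, 22.8 kcal/mol at B3LYP-D3(BJ)/def2-TZVP, 21.3 kcal/mol at M06-2X/6-31G(d), 23.4 kcal/mol at M06-2X/def2-TZVP and 22.4 kcal/mol at ωB97M-V/def2-TZVP.

Now we go through the shifts one by one. To begin, set against B3LYP-D3(BJ)/def2-SVP, B3LYP-D3(BJ)/def2-TZVP//B3LYP-D3(BJ)/def2-SVP raises the barrier, counted from the separated molecules, by 2.0 kcal/mol, both in electronic energy in the gas phase. Next, set against B3LYP-D3(BJ)/def2-SVP, M06-2X/6-31G(d)//B3LYP-D3(BJ)/def2-SVP moves the barrier, counted from the separated molecules, by 0.6 kcal/mol, which counts as about the same, both in electronic energy in the gas phase. And finally, set against B3LYP-D3(BJ)/def2-SVP, M06-2X/def2-TZVP//B3LYP-D3(BJ)/def2-SVP raises the barrier, counted from the separated molecules, by 2.7 kcal/mol, both in electronic energy in the gas phase.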